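The question is which molecules meet in the step `C[C:3](C)=[O+:4][O-:8].Clc1ccc(CC[SH:2])cc1>>C[C:3](C)([O:4][OH:8])[S:2]CCc1ccc(Cl)cc1`, which bonds are new on the product side and which are gone.

Two methyl groups sit on C3, the reacting carbon of the left-hand molecule, and a two-carbon chain sits on S2, the reacting sulfur of the right-hand molecule. The step drawn here, read from left to right, is an addition of the S-H bond of a single thiol molecule across a carbonyl oxide, computed in the gas phase.

The carbonyl oxide is a chain of three heavy atoms, C3, O4 and O8. C3 is double-bonded to O4, O4 bears a formal positive charge, and O8, singly bonded to O4, bears a formal negative charge. In the thiol, S2 holds H2 and the first methylene of the chain; the second methylene is attached to a benzene ring, and that ring bears a chlorine atom para to the chain.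

The product side holds one molecule, built from both reactants. Two bonds are new: C3-S2 forms between the carbon of the carbonyl oxide and the sulfur of the thiol, and O8-H2 forms at the terminal oxygen. One bond is gone: S2-H2 breaks, and H2 passes from S2 to O8. C3-O4 drops to a single bond, and the product is drawn with formal charges on neither O4 nor O8. C3 has four neighbours in the product: the two methyl groups, O4 and S2. O8 and H2 complete a hydroperoxy group on C3.

Both levels are run on one set of geometries, from B3LYP-D3(BJ)/def2-SVP; each reaction energy is taken between the separate, relaxed molecules of the two sides; electronic energies in the gas phase are used throughout. The reaction energy of this step is -33.7 kcal/mol at B3LYP/def2-SVP, -40.4 kcal/mol at B3LYP-D3(BJ)/def2-SVP; that is a shift of -6.7 kcal/mol. For this class (92 counted steps), the shift has a median of -8.5 kcal/mol, eight of ten from -9.9 kcal/mol to -7.4 kcal/mol; this step, one of those counted, lies over that span. As to a further step of the class, the class's rule gives that step's reaction energy at B3LYP-D3(BJ)/def2-SVP as the one at B3LYP/def2-SVP less 8.5 kcal/mol, usually to within 1.4 kcal/mol, as far as that span reaches from the median; the margin is on the shift between the two levels alone, not on how accurate either level is. For this step the rule yields -33.7 kcal/mol less 8.5 kcal/mol, that is -42.2 kcal/mol; the value computed at B3LYP-D3(BJ)/def2-SVP is -40.4 kcal/mol; the difference, 1.8 kcal/mol, is outside the margin; if the 8.5 kcal/mol is left out, the gap comes to 6.7 kcal/mol.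

How often such an estimate holds was counted on some computed cases of the class; for further cases it may hold less often.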